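The question is how far along its path the saddle point of this step lies, and where that places the step among the others of its class.

At the reactant end of the path, before any bond has started to change, there is one molecule, `C[n:9]1[n:5][c:6](C2OCCO2)[o:8][c:2]1=O`. The step as drawn is `C[n:9]1[n:5][c:6](C2OCCO2)[o:8][c:2]1=O>>C[N-:9][N+:5]#[C:6]C1OCCO1.O=[C:2]=[O:8]`. The step drawn here, read from left to right, is a loss of carbon dioxide from a 1,3,4-oxadiazol-2(3H)-one to a nitrile imine.

The reacting part of the reactant is a heterocycle with five ring atoms: two nitrogens, two carbons and one oxygen. Going round it from the nitrogen that bears the methyl group, the atoms are N9, N5, C6, O8 and C2, and C2 is bonded back to N9. C2 stands between O8 and N9 and carries an exocyclic oxygen as its carbonyl group. N9 carries the methyl group, while N5 and O8 carry no substituent. C6 stands between N5 and O8 and carries an acetal substituent: a carbon bonded to two oxygen atoms, which are linked to each other through a bridge of two carbons. That substituent is a saturated ring, also with five ring atoms, and none of its bonds is among those that change.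

The products are `C[N-:9][N+:5]#[C:6]C1OCCO1` and `O=[C:2]=[O:8]`. The first is the nitrile imine: N9 keeps its methyl group and bears a formal negative charge, N5 bears a formal positive charge, and C6 keeps the acetal substituent. The second is carbon dioxide, made up of C2, its carbonyl oxygen and O8.

Two bonds of the heterocycle break, C6-O8 and N9-C2. Each of them is a link between the fragment that becomes the nitrile imine and the fragment that becomes carbon dioxide, so cutting one opens the ring and cutting the other sets the two fragments apart. No pair of atoms that starts unbonded ends up bonded. C2-O8 rises to a double bond, as drawn in carbon dioxide. C6-N5 ends as the triple bond drawn in the nitrile imine. N5 and N9 stay bonded to each other.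

How far have the two breaking bonds come at the saddle point, and how high does that point stand?

At B3LYP-D3(BJ)/def2-SVP in the gas phase: electronic energies, counted from the minimum at the reactant end of the path; a bond's progress is the share made of its change in Wiberg bond order between the path's two ends. 54.5 kcal/mol up to the saddle point, +41.9 kcal/mol from end to end of the path. The saddle point in numbers: C6-O8 2.48 Å (bond order 0.12) and N9-C2 1.65 Å (bond order 0.63). On the mean the two breaking bonds have come 68% of their way at the saddle point; the 89 steps of its class computed alike show a median of 70%, eight of ten between 68% and 70%: this step lies at the lower edge of that span, within a point of its end. Of these steps the half with a reaction energy of +38.3 kcal/mol or under has its saddle points at a median of 70%, the other half at 69%: within a point of each other: in this class the two halves do not part; this step is of the more uphill half. Three classes computed alike, in the order of their median reaction energies, each with that median and with the median of how far the bonds have come at its saddle points: a [4+2] cycloaddition of an alpha-oxoketene with an alkyne to a 4H-pyran-4-one, 244 steps: -58.4 kcal/mol, 24%; a 1,3-dipolar cycloaddition of a nitrile oxide to a carbonyl group, 50 steps: -28.4 kcal/mol, 30%; this step's class, 89 steps: +38.3 kcal/mol, 70%. Over the steps of this step's class the bond in C6-O8's place is the further along at the saddle point in 99 of every 100, the one in N9-C2's place in 0; in 1 the two are level or no call can be made; in this step C6-O8 is the further along. In this step's class the bonds have come within 2 points of the class's median in eight of ten or more of the steps: so much to allow for on a next step of the class.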